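The starting structure `C/[N:3]=[C:7](C)/[C:5](C)=[CH:2]\O` is a chain of four reacting atoms, N3, C7, C5 and C2, drawn with a double bond between N3 and C7 and another between C5 and C2. N3 carries a methyl group. C7 and C5 each carry a methyl group as well. C2, at the other end of the chain, bears a hydroxyl group and one hydrogen. The two ends of the chain, N3 and C2, are unbonded in the starting structure and bonded in the product, so a ring of four atoms closes.

The whole change can be read from `C/[N:3]=[C:7](C)/[C:5](C)=[CH:2]\O>>C[N:3]1[CH:2](O)[C:5](C)=[C:7]1C`. The bond C2-N3 forms. C7-N3 drops to a single bond, C5-C2 drops to a single bond, and C7-C5 rises to a double bond. In the ring, C2 has four different neighbours: N3, C5, the hydroxyl oxygen and a hydrogen. It is therefore a stereocentre that the open chain lacks.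

The open chain is achiral, so the reaction gives both enantiomers. The two computed paths make and change the same four bonds, and they go by the names path 2 and path 1. They are one and the same reaction, and any gap between their numbers comes only from the shapes of the structures computed, not from the hand or stereo mark drawn. Path 2 ends at `C[C:5]1=[C:7](C)[N:3](C)[CH:2]1O`, drawn with no configuration at C2. Path 1 ends at `C[C:5]1=[C:7](C)[N:3](C)[C@H:2]1O`, drawn with a defined configuration at C2. In each, the reacting atoms form a ring of four atoms at the transition state.

What would one expect of two such paths? The forecaster reasoned that the closure would twist both end groups in the same sense as the ends approach. It reasoned that the open chain should be flat and achiral, so that the two senses of twisting would give mirror-image transition states of equal energy. The forecaster held that the paths could then differ only in the way the hydroxyl group turns during the twist. It thought, mistakenly, that the hydroxyl group, with its lone pairs, would turn outward on both paths, and that the hydrogen on C2 could take the inward place; the drawn Z geometry of C5-C2 fixes the hydroxyl group inward and the hydrogen outward in either sense of twisting. The forecaster concluded that what remained, such as the turn of the hydroxyl hydrogen or the tilt of the methyl group on nitrogen, should hardly bear on the closing of the ring. The methyl groups on C5 and C7 were expected to weigh on both closures alike.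

The transition states come next. For the words used about them, charges are IAO charges and bond orders are Wiberg bond orders in the IAO basis, at B3LYP-D3(BJ)/def2-SVP. The calculation finds that the two paths are about the same in the C2-N3 distance, the charge on C2 and the charge on N3, all at the transition state. As for the place of the saddle point along the way, the transition state is central in both paths.

The heights need a convention: barriers are counted from the minimum at the reactant end of the path; unless something else is named they are given in electronic energy, in the gas phase, at ωB97M-V/def2-TZVP//B3LYP-D3(BJ)/def2-SVP. On the forecast, the blind forecast that the two barriers would come out about the same holds: the barrier in electronic energy above the minimum at the reactant end of the path at ωB97M-V/def2-TZVP//B3LYP-D3(BJ)/def2-SVP in the gas phase on path 1, 41.4 kcal/mol, and that on path 2, 41.4 kcal/mol, are about the same. For the gap, the calculation gives that the barrier in electronic energy above the minimum at the reactant end of the path at ωB97M-V/def2-TZVP//B3LYP-D3(BJ)/def2-SVP in the gas phase of path 2 and that of path 1 lie 0.0 kcal/mol apart, which counts as about the same. At the level of the geometry itself, the calculation gives a barrier on path 2 of 39.5 kcal/mol in electronic energy above the minimum at the reactant end of the path at B3LYP-D3(BJ)/def2-SVP in the gas phase. Its rival shows a barrier on path 1 of 39.5 kcal/mol in electronic energy above the minimum at the reactant end of the path at B3LYP-D3(BJ)/def2-SVP in the gas phase. At the far ends of the paths, the calculation finds that the reaction energy in electronic energy between the minima at the two ends of the path at ωB97M-V/def2-TZVP//B3LYP-D3(BJ)/def2-SVP in the gas phase on path 1, 6.7 kcal/mol, and that on path 2, 6.7 kcal/mol, are about the same. As they are the same ring closure, path 1 and path 2 offer no choice between products, and their barriers lie too close to tell apart.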